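`C/[CH:7]=[CH:8]/[CH2:9][S:5][C:2]#[N:6]>>C[C@@H:7]([CH:8]=[CH2:9])[N:6]=[C:2]=[S:5]`

`Fc1ccccc1/[CH:7]=[CH:8]/[CH2:9][S:5][C:2]#[N:6]>>Fc1ccccc1[C@@H:7]([N:6]=[C:2]=[S:5])[CH:8]=[CH2:9]`

One class holds both reactions shown: taken from left to right as drawn, either one is a [3,3]-sigmatropic rearrangement of an allylic cyanate or thiocyanate to an isocyanate or isothiocyanate.

The methyl member and the 2-fluorophenyl member share one skeleton. On the left-hand side of each stands an allylic thiocyanate: a chain of three carbons, C7, C8 and C9, with a double bond between C7 and C8. C9 carries sulfur S5, and S5 carries the cyano group, in which C2 is triple-bonded to N6. On the right-hand side of each stands an allylic isothiocyanate. It has one bond that the left-hand side lacks, N6-C7, and S5-C9 is gone. Four further bonds differ between the two sides as drawn. C8-C7 drops to a single bond, while C9-C8 and C2-S5 each rise to a double bond. N6-C2, triple on the left, is double on the right. All of this is common to both members. The one group that changes is the group on C7: a methyl group in the methyl member, and in the 2-fluorophenyl member a benzene ring with fluorine on the ring carbon next to the one bonded to C7. On both sides of each reaction, that group stands directly on C7, an atom whose bonds change.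

A reaction energy is, for both members, the difference between the reactant and the product, each at its lowest located minimum, left-hand side subtracted from right-hand side; only the level changes; the reaction energies stay electronic and in the gas phase; the four numbers rest on the structures optimised at B3LYP-D3(BJ)/def2-SVP; a difference of 1.0 kcal/mol or less is too close to call; above that, the lower reaction energy is the more negative or less positive one.

At B3LYP-D3(BJ)/def2-SVP, -10.2 kcal/mol is computed as the reaction energy of the methyl member, -6.0 kcal/mol as that of the 2-fluorophenyl member, so that the methyl member lies 4.2 kcal/mol lower.

Taken at ωB97M-V/def2-TZVP, the reaction energy is -3.1 kcal/mol in the methyl member's case and -0.4 kcal/mol in the 2-fluorophenyl member's; the two differ by 2.7 kcal/mol, with the methyl member the lower.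

The 2-fluorophenyl member's reaction energy less the methyl member's equals the energy of an exchange on paper, in which the 2-fluorophenyl member's reaction runs forwards and the methyl member's backwards.

The shifts from B3LYP-D3(BJ)/def2-SVP to ωB97M-V/def2-TZVP are +7.1 kcal/mol (the methyl member) and +5.6 kcal/mol (the 2-fluorophenyl member); that takes the difference from +4.2 kcal/mol to +2.7 kcal/mol: a change of 1.5 kcal/mol.

For 206 pairs from 148 reactions of the class, the median shift of a reaction energy is 4.2 kcal/mol in size, the median change of a difference 0.5 kcal/mol; eight in ten differences change by 1.3 kcal/mol or less; for the 152 pairs that can be ranked at B3LYP-D3(BJ)/def2-SVP, the ranking at ωB97M-V/def2-TZVP is the same in 146, reversed in none and too close to call in 6; that count includes this pair.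

If the pair is a new one of this class, the difference at B3LYP-D3(BJ)/def2-SVP serves as the estimate at ωB97M-V/def2-TZVP, to within 1.3 kcal/mol eight times out of ten; the ranking is kept in 146 of 152 ranked pairs; one reaction energy alone shifts by 4.2 kcal/mol in the median, at least double the 0.5 kcal/mol of a difference; what is measured is the change of level, not the error of either level.

Held against that rule, this pair's difference changes by 1.5 kcal/mol, outside the rule's 1.3 kcal/mol; at B3LYP-D3(BJ)/def2-SVP as at ωB97M-V/def2-TZVP, the lower reaction energy belongs to the methyl member.

How often such an estimate holds was counted on some computed cases of the class; for further cases it may hold less often.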